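How high is the barrier for this step on palladium? The drawing is the place to begin: `[Pd+:8](<-[OH:6][B-:7](O)(O)[c:4]1sccc1)(<-[P:5](C1CCCCC1)(c1c(cccc1)-c1c(OC)cccc1[O:3]C)C1CCCCC1)[c:1]1[s+](n(CC)c(=O)c1C)[O-]>>[Pd:8]([c:1]1c(c(=O)n([s+]1[O-])CC)C)(<-[OH:6][B:7](O)O)([c:4]1sccc1)<-[P:5](c1ccccc1-c1c(cccc1OC)[O:3]C)(C1CCCCC1)C1CCCCC1`

The drawing shows a transmetalation from a bound boronate. At the start Pd8 holds the phosphorus P5, the ring carbon C1, and the hydroxyl oxygen O6, which also sits on boron B7 and carries H6. OrbMol v2 (a neural network potential) produced energies and structures. C1 belongs to a five-membered ring holding a sulfur with its oxide oxygen, a nitrogen with an ethyl group, a carbonyl and a methyl group. B7 carries O6, two further hydroxyl groups and C4, the thienyl carbon next to the ring sulfur. P5 belongs to dimethoxybiphenylyl dicyclohexylphosphine, and O3 is a methoxy oxygen on its biphenyl. At the start C4 is bound to B7 and already reaches the fourth site on Pd8. The bond Pd8-C4 is completed, and C4-B7 is lost. Only this step of the coupling was computed, starting from the bound boronate.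

The forecaster judged the start a cationic palladium centre in which C4 already leaned on Pd8 opposite P5, with no ligand to leave and no ring to turn far, so the step looked like a slide of the electron pair of C4-B7 onto the metal. The forecaster reasoned that the electron-rich thienyl carbon on an anionic, tetrahedral boron made that bond a good nucleophile towards a metal kept hungry by the electron-poor heteroaryl. On these grounds it anticipated a low barrier. It added that the four-membered arrangement of palladium, oxygen, boron and carbon, together with the press of the phosphine on the incoming ring, would keep the barrier from vanishing. It judged the step clearly downhill, with a strong new metal-carbon bond, a neutral boron species and the charge separation of the start removed, although the weak contact through O6 limited the gain. It placed the saddle point early to middle, with Pd8-C4 already near contact and C4-B7 only modestly stretched.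

The potential mimics ωB97M-V with def2-TZVPD. The answer to the opening question now follows. Barriers count from the starting minimum, in gas-phase electronic energy. The step costs a 10.5 kcal/mol barrier. The path started from a single starting conformer. On the barrier the forecaster said 9.0 kcal/mol, which is 1.5 kcal/mol too low. Counted from the start, the final form is 3.4 kcal/mol lower, and the final form faces a barrier of 13.9 kcal/mol for the way back. On end minus start the forecaster said -14.0 kcal/mol, which is 10.6 kcal/mol too low.

The geometry along the path comes next. At the transition state the four atoms on Pd8 pair off, C4 across from P5 and O6 across from C1. The angle P5-Pd8-C4 is 170° at the transition state and 176° after the step. The angle C4-Pd8-O6 moves from 69° before the step to 77° at the saddle and to 84° after the step. The two bonds of the step run as follows. Before the step Pd8-C4 is 2.33 Å, at the transition state 2.15 Å, after the step 2.03 Å. C4-B7 is 1.66 Å before the step and 1.98 Å in the transition structure. At the transition state Pd8-P5 is 2.35 Å; it is 2.29 Å before the step and 2.44 Å after the step. On the boron side, B7-O6 passes from 1.52 Å through 1.47 Å in the transition state to 1.40 Å. Before the step the sum of the three oxygen-boron-oxygen angles at B7 is 332°, at the saddle point 343°, after the step 360°. The contact between the hydroxyl hydrogen and the methoxy oxygen of the phosphine is also worth following. Before the step H6···O3 is 1.9 Å, at the saddle point 2.6 Å, after the step 2.8 Å. The forecaster's two bond figures stand against these values. On the forming bond at the transition state the forecaster gave 2.25 Å, which is 0.10 Å too long. On the breaking bond at the saddle point the forecaster said 1.85 Å, which is 0.13 Å too short.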